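`C[C@@H:5]1[CH:2]=[C:3](Cl)[CH2:6][C:7]1=[O:8]`

The carbonyl carbon C7 is flanked by C5, which carries a methyl group, and by the methylene carbon C6. C2 and C3 share the ring double bond, and C3 carries the chlorine, so the five-membered ring runs C5, C2, C3, C6, C7 and closes back on C5. The reaction as drawn is `C[C@@H:5]1[CH:2]=[C:3](Cl)[CH2:6][C:7]1=[O:8]>>C/[CH:5]=[CH:2]/[C:3](Cl)=[CH2:6].[C-:7]#[O+:8]`. The step drawn here, read from left to right, is a cheletropic loss of carbon monoxide from a cyclic ketone to a diene. C5-C7 and C6-C7 break, and C7 leaves with O8 as carbon monoxide. C5-C2 and C3-C6 rise to double bonds, and C2-C3 drops to a single bond. The chlorine stays on C3 and the methyl group stays on C5.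

From the structures one would expect a costly exchange: two carbon-carbon sigma bonds should give way to one new pi bond and the triple bond of carbon monoxide. The forecaster reasoned that the reaction should end uphill in electronic energy. The forecaster reasoned that the transition state should need both breaking bonds stretched, with only partial compensation from the emerging pi system. The methyl group on C5 and the chlorine on C3 should each ease the barrier a little.

How high is the climb to the saddle point? Energies are given in electronic energy at ωB97M-V/def2-TZVP//B3LYP-D3(BJ)/def2-SVP in the gas phase, unless something else is named, and a barrier is counted from the reactant at its lowest located minimum. The bare electronic energy comes first: the calculation gives a barrier of 54.3 kcal/mol in electronic energy above the reactant at its lowest located minimum at ωB97M-V/def2-TZVP//B3LYP-D3(BJ)/def2-SVP in the gas phase. The blind forecast of 58.0 kcal/mol for the barrier in electronic energy above the reactant at its lowest located minimum at ωB97M-V/def2-TZVP//B3LYP-D3(BJ)/def2-SVP in the gas phase was 3.7 kcal/mol too high.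

Zero-point energy is the vibrational energy that a molecule keeps even in its lowest vibrational state. With that term included, the climb comes out as a barrier of 51.6 kcal/mol in electronic energy with zero-point energy above the reactant at its lowest located minimum at ωB97M-V/def2-TZVP//B3LYP-D3(BJ)/def2-SVP in the gas phase. Going from electronic energy to electronic energy with zero-point energy at B3LYP-D3(BJ)/def2-SVP in the gas phase lowers the barrier, counted from the reactant at its lowest located minimum, by 2.7 kcal/mol. Next on the way stands a barrier of 52.1 kcal/mol in enthalpy above the reactant at its lowest located minimum at ωB97M-V/def2-TZVP//B3LYP-D3(BJ)/def2-SVP in the gas phase. Free energy is the following kind, and it comes in several treatments. The harmonic treatment yields a barrier of 51.0 kcal/mol in free energy (harmonic, 1 atm) above the reactant at its lowest located minimum at ωB97M-V/def2-TZVP//B3LYP-D3(BJ)/def2-SVP in the gas phase. Low modes handled after Grimme yield a barrier of 51.0 kcal/mol in free energy (low modes after Grimme, 1 atm) above the reactant at its lowest located minimum at ωB97M-V/def2-TZVP//B3LYP-D3(BJ)/def2-SVP in the gas phase. The change of standard state then gives a barrier of 51.0 kcal/mol in free energy (harmonic, 1 M) above the reactant at its lowest located minimum at ωB97M-V/def2-TZVP//B3LYP-D3(BJ)/def2-SVP in the gas phase. For the Grimme treatment of the low modes, the same change gives a barrier of 51.0 kcal/mol in free energy (low modes after Grimme, 1 M) above the reactant at its lowest located minimum at ωB97M-V/def2-TZVP//B3LYP-D3(BJ)/def2-SVP in the gas phase.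

The remaining question is where the step leads. The calculation arrives at a reaction energy of 23.0 kcal/mol in electronic energy between the minima at the two ends of the path at ωB97M-V/def2-TZVP//B3LYP-D3(BJ)/def2-SVP in the gas phase. Beside it stands a reaction energy of 26.8 kcal/mol in electronic energy between the minima at the two ends of the path at B3LYP-D3(BJ)/def2-SVP in the gas phase. The last figure for the step is a reaction energy of 22.4 kcal/mol in electronic energy between the separate, relaxed molecules of the two sides at ωB97M-V/def2-TZVP//B3LYP-D3(BJ)/def2-SVP in the gas phase. The blind forecast of 12.0 kcal/mol for the reaction energy in electronic energy between the separate, relaxed molecules of the two sides at ωB97M-V/def2-TZVP//B3LYP-D3(BJ)/def2-SVP in the gas phase was 10.4 kcal/mol too low.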